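Look at the bonds that have to be made and broken in `FC(F)(F)C(F)(F)[C:5](/[CH:8]=[CH:7]/CCC[CH:1]=[CH2:3])=[CH2:4]>>FC(F)(F)C(F)(F)[C:5]1=[CH:8][C@@H:7]2CCC[C@@H:1]2[CH2:3][CH2:4]1`. Which ones are new? C7-C1 forms and C4-C3 forms, two new carbon-carbon bonds, and no bond breaks outright. What becomes of the double bonds? The open chain carries three of them, and all three are spent: C7-C8 drops to a single bond, C5-C4 drops to a single bond, and C1-C3 drops to a single bond. One double bond is made anew: C8-C5, a single bond in the open chain, rises to a double bond.

Now read the chain from end to end. You start at the methylene end C4, which is doubly bonded to C5. C5 carries the pentafluoroethyl group and is singly bonded to C8, and C8 is doubly bonded to C7. So C4, C5, C8 and C7 make up a diene. From C7 a bridge of three methylene groups runs to C1, and C1 is doubly bonded to the terminal carbon C3: that is the alkene. Diene and alkene belong to one molecule, so the reaction is intramolecular.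

What does the product look like? Walk around the atoms: C4, C5, C8, C7, C1, C3 and round to C4. That is a ring of six carbons, and its one double bond is C8-C5. The bridge makes a second ring: C7, C1 and the three methylene groups form a ring of five, which shares the C7-C1 bond with the ring of six. So one open chain ends as two fused rings, and C7 and C1 each bear one hydrogen as stereocentres. The transition state on this path has the cis shape. How high is the pass to that product?

Energies are electronic, at B3LYP-D3(BJ)/def2-SVP; the barrier is counted from the minimum at the reactant end of the path; each number in a solvent rests on single points at the gas-phase geometries and is set against the gas phase; 0.5 kcal/mol or less counts as about the same. The calculation arrives at a barrier of 16.5 kcal/mol in the gas phase. The pentafluoroethyl group stands on C5 in both drawn structures. The conductor-like model leaves the barrier unchanged to the tenth of a kcal/mol in acetonitrile and raises it by 0.1 kcal/mol in toluene: both count as about the same as in the gas phase. The three methylene groups of the bridge keep their bonds in the drawn product. SMD lowers the barrier by 0.2 kcal/mol in acetonitrile and lowers it by 0.2 kcal/mol in toluene: both count as about the same as in the gas phase. For each solvent the two continuum models, the conductor-like one and SMD, give barriers within 0.5 kcal/mol of each other. By charge is meant the IAO charge. The labelled atoms are the diene carbons C4, C5, C8 and C7 and the alkene carbons C1 and C3: at them C7-C1 and C4-C3 form, C8-C5 rises to a double bond, and C7-C8, C5-C4 and C1-C3 each drops to a single bond. At the transition state the labelled atoms bear about as much charge, signs aside, as at the reactant end of the path. Of every 100 steps computed alike whose labelled atoms bear about as much charge, signs aside, at the transition state, acetonitrile in the conductor-like model lowers the barrier in 46, leaves it about the same in 36 and raises it in 18: this step is one of the 36 with about the same barrier; in SMD acetonitrile leaves this step's barrier about the same.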